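`C[Si](C)(C)[C@H:2]1[CH:4]=[CH:9][O:3]1>>C[Si](C)(C)/[CH:2]=[CH:4]/[CH:9]=[O:3]`

`C1COC([C@H:2]2[CH:4]=[CH:9][O:3]2)O1>>C1COC(/[CH:2]=[CH:4]/[CH:9]=[O:3])O1`

The pair shown is made of two reactions of a single class: from left to right as drawn, a four-electron ring opening of a 2H-oxete each time.

Both reactions have on the left-hand side a four-membered ring of one oxygen and three carbons, holding one carbon-carbon double bond, and on the right-hand side an open chain that ends in an aldehyde group. In the ring, O3 is bonded to C2 and C9, and C4 links C2 to C9. The bond changes are common to the trimethylsilyl member and the 1,3-dioxolan-2-yl member. O3-C2 breaks, and the ring is gone. O3-C9 rises to a double bond, the carbonyl of the aldehyde. C4-C2 rises to a double bond. C9-C4 drops to a single bond. The one group that is changed stands on C2: in the trimethylsilyl member it is bonded through silicon, and in the 1,3-dioxolan-2-yl member through the carbon between the two oxygens of its ring. On the left-hand side C2 is a ring atom carrying this group and one hydrogen; on the right-hand side C2 is the chain-end alkene carbon carrying them. On both sides the group stands directly on an atom whose bonds change.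

A difference of 1.0 kcal/mol or less is too close to call; above that, the lower reaction energy is the more negative or less positive one; structures are not part of the comparison: reactants and products are those optimised at B3LYP-D3(BJ)/def2-SVP for both levels; a reaction energy is, for both members, the difference between the reactant and the product, each at its lowest located minimum, left-hand side subtracted from right-hand side; what is compared throughout is the electronic reaction energy in the gas phase.

The reaction energies at B3LYP-D3(BJ)/def2-SVP are -30.5 kcal/mol (the trimethylsilyl member) and -28.0 kcal/mol (the 1,3-dioxolan-2-yl member); the difference comes to 2.5 kcal/mol, and the lower value belongs to the trimethylsilyl member.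

The trimethylsilyl member has a reaction energy of -32.6 kcal/mol at B3LYP-D3(BJ)/def2-TZVP, the 1,3-dioxolan-2-yl member one of -30.5 kcal/mol, so that the trimethylsilyl member lies 2.1 kcal/mol lower.

Run the 1,3-dioxolan-2-yl member's reaction forwards and the trimethylsilyl member's backwards, on paper: the energy of that exchange is the 1,3-dioxolan-2-yl member's reaction energy less the trimethylsilyl member's.

Putting B3LYP-D3(BJ)/def2-TZVP in place of B3LYP-D3(BJ)/def2-SVP shifts the trimethylsilyl member's reaction energy by -2.1 kcal/mol and the 1,3-dioxolan-2-yl member's by -2.5 kcal/mol; the difference was +2.5 kcal/mol and becomes +2.1 kcal/mol: a change of 0.4 kcal/mol.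

For 368 pairs from 264 reactions of the class, the median sizes are 0.9 kcal/mol for the shift of a reaction energy and 0.6 kcal/mol for the change of a difference; in eight pairs out of ten the change stays at 1.2 kcal/mol or less; for the 303 pairs that can be ranked at B3LYP-D3(BJ)/def2-SVP, the ranking at B3LYP-D3(BJ)/def2-TZVP is the same in 286, reversed in none and too close to call in 17; this pair was itself counted.

On a further pair from this class, estimate the difference at B3LYP-D3(BJ)/def2-TZVP by the one at B3LYP-D3(BJ)/def2-SVP; eight times out of ten the two lie within 1.2 kcal/mol; in 286 of the 303 ranked pairs the lower member stays the same; for a single reaction energy the median shift is 0.9 kcal/mol, above the difference's 0.6 kcal/mol yet under two times that; the counts compare one setting with the other and give no verdict on either level.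

This pair's own difference changes by 0.4 kcal/mol between the two settings, within the rule's 1.2 kcal/mol; and the trimethylsilyl member keeps the lower reaction energy from B3LYP-D3(BJ)/def2-SVP to B3LYP-D3(BJ)/def2-TZVP.

How often such an estimate holds was counted on some computed cases of the class; for further cases it may hold less often.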